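`C[C@]1(COC(c2[nH]cc(Br)c2)=O)C[C@H](N=CN1)C(=O)[O-:2].C[CH2:6][Br:4]`

The bonds I have to make and break: O2-C6 forms and C6-Br4 breaks, in the reaction as drawn, `C[C@]1(COC(c2[nH]cc(Br)c2)=O)C[C@H](N=CN1)C(=O)[O-:2].C[CH2:6][Br:4]>>[O:2]([CH2:6]C)C([C@@H]1C[C@@](NC=N1)(COC(c1[nH]cc(Br)c1)=O)C)=O.[Br-:4]`. O2 is a carboxylate oxygen of the substrate and carries the formal negative charge. C6 is the methylene carbon of the bromoethane, bonded to Br4 and to a methyl carbon. In the product O2 and C6 are joined in an ethyl ester, and Br4 stands alone as bromide. The rest of the substrate, with its six-membered ring and its bromopyrrole ester, is drawn the same on both sides. As drawn, the step is a halide displacement at carbon by a carboxylate.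

How high is the saddle point? Is that one number, or does it depend on the kind of energy and on the zero? I take these in turn. One convention comes before any energy: energies are gas-phase electronic energy, measured from the separate molecules, save where noted. OrbMol v2 (a neural network potential) supplied coordinates and energies.

For this saddle point the calculation gives a 9.3 kcal/mol barrier above the separated molecules, in electronic energy. I hold on to that figure. The barrier is that of a single initial conformer.

Now I leave bare electronic energy for free energy. In the treatment after Grimme, each vibration's entropy lies between that of a harmonic oscillator and that of a free rotor, a softer vibration standing closer to the rotor, while zero-point energy and enthalpy stay harmonic. The barrier measured from the separate molecules goes up by 13.6 kcal/mol once free energy (1 atm, 298 K, Grimme's treatment of low modes) replaces electronic energy. The saddle point then carries a 22.9 kcal/mol barrier above the isolated molecules, in free energy.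

Next, the zero. From where do I count? So far I have used the two molecules apart. The other candidate is the two partners held as one unit. Counting from the complex of the two partners instead of the separated molecules puts 11.8 kcal/mol on the electronic barrier. That gives a 21.1 kcal/mol barrier above the complex of both partners, in electronic energy. Beside it stands a 22.1 kcal/mol barrier above the two partners' complex, in free energy. The potential approximates ωB97M-V in def2-TZVPD.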